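An epoxide ring of two carbons and one oxygen carries a cyano group on one carbon and a methyl group on the other: `C[C@H]1O[C@H:1]1[C:3]#[N:9]>>C[C@H]1O[C@H:1]1[N+:9]#[C-:3]`. In this step, as in every member of its class, a carbon-nitrogen bond forms and a carbon-carbon bond breaks; the members are steps that start from one molecule, all from two public data sets and recomputed here. The sorting looks at the changing bonds and at which of them share an atom, at nothing beyond in the molecule; the members hold up to 10 non-hydrogen atoms.

The reactant holds six non-hydrogen atoms. C1 is the ring carbon that carries the cyano group. Its neighbours in the ring are the ring oxygen and the carbon with the methyl group, and it also bears one hydrogen. C3 is the carbon of the cyano group, with a single bond to C1 and a triple bond to N9. N9 is the cyano nitrogen, bonded to C3 alone and free of any formal charge. The C1-C3 bond breaks, and the C1-N9 bond forms. The two changing bonds share C1, and their other ends, C3 and N9, are the two atoms of the cyano group. The product is an isocyanide: C1 now bears N9, which carries a formal plus charge and is bonded to C1 and C3, and C3 is the terminal carbon, with a formal minus charge.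

In this class one molecule passes through the saddle point; level, geometries and harmonic frequencies: B3LYP-D3(BJ)/def2-SVP; an ideal gas, 298.15 K, 1 atm; barriers count from the minimum at the reactant end of the path. A free energy of activation holds more than the electronic barrier: the changes in zero-point energy and thermal enthalpy, and the entropy change times minus the temperature. In free energy the barrier of this step reads 58.5 kcal/mol, in electronic energy 60.1 kcal/mol: they differ by the correction, -1.6 kcal/mol. Over 250 counted steps of the class: a median correction of -2.0 kcal/mol, -3.3 kcal/mol to -1.3 kcal/mol for four in five; this step's correction lies inside that range. To estimate a further step of this class, take 2.0 kcal/mol off its electronic barrier and expect to be within 1.3 kcal/mol, as for at least four in five counted steps. Applied here the rule yields 58.1 kcal/mol, the calculation 58.5 kcal/mol; that leaves 0.4 kcal/mol, which is inside the margin.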